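`[CuH:4]<-1(<-[CH:2](=[CH2:1]1)Cn1nc(c2c(C)nc(n2c1=O)CCC)CCC)<-[C]1N(C)C(=C(N1C)C)C`

Start with what stays the same on both sides of this step. The fused ring system at the end of the side chain comes through untouched: a six-membered ring sharing an edge with a five-membered ring, each carrying a propyl group, with a methyl group on the five-membered ring and a carbonyl in the six-membered ring. A methylene links a ring nitrogen of that system to C2, and this link survives as well. The ring held through its carbon on Cu4 also stays in place, drawn the same way on the left and on the right.

Now the step itself: `[CuH:4]<-1(<-[CH:2](=[CH2:1]1)Cn1nc(c2c(C)nc(n2c1=O)CCC)CCC)<-[C]1N(C)C(=C(N1C)C)C>>[Cu:4]([CH2:1][CH2:2]Cn1nc(CCC)c2c(C)nc(CCC)n2c1=O)<-[C]1N(C)C(C)=C(C)N1C`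

The step is an insertion of an alkene into a copper-hydrogen bond that leaves copper on the end carbon. Reading the left side, Cu4 carries H4 and holds the alkene C1-C2 side-on, with C1 as the terminal carbon and C2 as the carbon bearing the side chain. The ligands of Cu4 at the start include a tetramethyl imidazolylidene carbene. On the right side, Cu4 sits on C1, and C2 carries the former H4, the side chain and C1. In the drawing C2-H4 forms, and Cu4-H4 and Cu4-C2 break. H4 is the atom that travels, and C1 stays on Cu4 throughout the step. OrbMol v2 (a neural network potential) supplied the structures and energies; the potential was trained to reproduce ωB97M-V/def2-TZVPD, and geometries and energies carry a correction from a small network, which learned at that level from related steps but from none that leave copper on the end carbon.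

Now for what the drawing leaves open. Which carbon of the alkene takes H4? The drawing set the direction of addition, the calculation did not find it, and the direction with Cu4 on C2 is not told here. Does the hydride go after another group of the molecule before it reaches the alkene? Whether the hydride would take another group of the molecule first was not examined. Which spin state does the complex carry? All three points were treated as singlets. What about zero-point energy? Zero-point energy is not part of the electronic energies, and a hydrogen moves in this step.

Next, the shape, point by point. At the start Cu4-H4 is 1.57 Å, at the saddle point 1.63 Å. Cu4-C2 is 2.06 Å at the start and 2.05 Å at the transition state, and at the start C2-C1 is 1.38 Å, at the saddle point 1.44 Å. C2-H4 reads 1.57 Å at the saddle. Bond lengths at the end are left out, as too few were checked.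

Last come the energies. The zero is the starting minimum, in gas-phase electronic energy. The path passes through a saddle point 12.8 kcal/mol above the start. The barrier rests on a single initial conformer. Counted from the start, the final form is 27.9 kcal/mol lower. The same profile contains a return barrier of 40.7 kcal/mol.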